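`CC(=O)[C:6](C)=[N+:8]=[N-:9].N#C[C:3]#[CH:2]`

The bonds of this step change within a ring of five atoms, C6, N8, N9, C3 and C2, and at the saddle point the acetyl carbonyl group is s-trans to the reacting C6-N8 double bond. Three of these atoms come from the diazo compound `CC(=O)[C:6](C)=[N+:8]=[N-:9]`, in which C6 carries a methyl group and an acetyl group and is joined through N8 to the terminal N9. The other two come from the alkyne `N#C[C:3]#[CH:2]`, where C3 bears the cyano group and C2 a hydrogen. C6-C2 forms and N9-C3 forms, which gives the cyclic product `CC(=O)[C@@:6]1(C)[N:8]=[N:9][C:3](C#N)=[CH:2]1`. In the drawn structures C6-N8 drops to a single bond, and C2-C3 drops to a double bond. C6 ends with four different neighbours in the product.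

What remains open after reading the structures is a matter of energy. How high does the saddle point lie above the two molecules? And does that height keep its value when the same geometries are evaluated with other functionals and basis sets?

A convention is needed at this point: energies are given in electronic energy at ωB97M-V/def2-TZVP//B3LYP-D3(BJ)/def2-SVP in the gas phase, unless something else is named, and a barrier is counted from the separated molecules. On that footing the cycloaddition has a barrier of 12.6 kcal/mol in electronic energy above the separated molecules at ωB97M-V/def2-TZVP//B3LYP-D3(BJ)/def2-SVP in the gas phase.

This figure is one of several that belong to the same saddle point. The geometry's own level yields a barrier of 9.7 kcal/mol in electronic energy above the separated molecules at B3LYP-D3(BJ)/def2-SVP in the gas phase, and the remaining evaluations can be set against it one at a time. With the functional kept and the basis set exchanged, in electronic energy in the gas phase, the change from B3LYP-D3(BJ)/def2-SVP to B3LYP-D3(BJ)/def2-TZVP//B3LYP-D3(BJ)/def2-SVP raises the barrier, counted from the separated molecules, by 2.5 kcal/mol. With both functional and basis set exchanged, in electronic energy in the gas phase, the change from B3LYP-D3(BJ)/def2-SVP to M06-2X/6-311+G(d,p)//B3LYP-D3(BJ)/def2-SVP raises the barrier, counted from the separated molecules, by 2.4 kcal/mol. With the functional exchanged and the basis set kept, in electronic energy in the gas phase, the change from B3LYP-D3(BJ)/def2-SVP to ωB97X-D/def2-SVP//B3LYP-D3(BJ)/def2-SVP raises the barrier, counted from the separated molecules, by 2.4 kcal/mol. What is shown for this case is thus a set of five values for one stationary point, and what each of them refers to has to be quoted along with it. Set side by side, on the geometries optimised at B3LYP-D3(BJ)/def2-SVP, the saddle point's and those of the minima on both sides, the barrier in electronic energy above the separated molecules in the gas phase comes to 9.7 kcal/mol at B3LYP-D3(BJ)/def2-SVP, 12.2 kcal/mol at B3LYP-D3(BJ)/def2-TZVP, 12.1 kcal/mol at M06-2X/6-311+G(d,p), 12.1 kcal/mol at ωB97X-D/def2-SVP and 12.6 kcal/mol at ωB97M-V/def2-TZVP.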